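`O=[C:5]1[O:4][C@H:2]2C[C@@H:8]12`

The bonds to be broken are C5-C8 and O4-C2, and the two that change order are C2-C8 and C5-O4, in the reaction `O=[C:5]1[O:4][C@H:2]2C[C@@H:8]12>>C1[CH:2]=[CH:8]1.O=[C:5]=[O:4]`. A carbon-carbon bond breaks, a carbon-oxygen bond breaks, a carbon-carbon single bond becomes a double bond and a carbon-oxygen single bond becomes a double bond: this pattern the step shares with the other members of its class, steps that start from one molecule, all from two public data sets, all recomputed at one level. The class takes in which changing bonds share an atom and leaves out all else in a structure; in size the members go up to 9 non-hydrogen atoms. The reactant is a bicyclic lactone. Its four-membered ring is made of C5, O4, C2 and C8, and it shares the C2-C8 bond with a three-membered carbon ring that an unlabelled methylene carbon completes. C5 is the carbonyl carbon of the lactone: it bears a doubly bonded oxygen and is singly bonded to O4 and C8. O4 is the ring oxygen, joined to C5 and C2. C2 and C8 are the ring-fusion carbons, both drawn as stereocentres, and each bears one hydrogen and a bond to the methylene carbon. Two molecules stand on the product side. One is cyclopropene, whose new C2-C8 double bond joins two carbons that each now bear one hydrogen and the methylene link. The other is carbon dioxide, in which C5 now bears O4 through a new double bond, next to its carbonyl oxygen. B3LYP-D3(BJ)/def2-SVP, gas phase, for energies, geometries and harmonic frequencies alike; in this class one molecule passes through the saddle point, and both barriers count from the minimum at the reactant end of the path. Vibrations keep half a quantum each even at absolute zero: the zero-point energy; its change on the way to the saddle point goes into the barrier. With zero-point energy the barrier of this step reads 46.3 kcal/mol, in electronic energy 49.8 kcal/mol: they differ by the correction, -3.5 kcal/mol. Four in five of 90 counted steps of the class show a correction from -4.0 kcal/mol to -2.4 kcal/mol, median -3.1 kcal/mol; this step's correction lies inside that range. With only the electronic barrier of a further step in hand: take off 3.1 kcal/mol, keep 0.9 kcal/mol as margin; at least four of five counted steps lay inside. Applied here the rule yields 46.7 kcal/mol, the calculation 46.3 kcal/mol; that leaves 0.4 kcal/mol, which is inside the margin.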